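`[NH-:4][O:8][CH:9]=[NH2+:3].[CH:7]#[CH:6]`

Let us take this case from the drawn structures, and you start with the bonds. N4-C6 forms and C9-C7 forms; these are the two new bonds, and nothing is broken outright. The partners are `[NH-:4][O:8][CH:9]=[NH2+:3]` and `[CH:7]#[CH:6]`, and the product is `[CH:7]1=[CH:6][NH:4][O:8][CH:9]1[NH2:3]`.

What can you read off the drawings? In the three-atom partner, N4 carries a formal negative charge and is joined to O8, O8 is joined to C9, and C9 is doubly bonded to N3, which carries the formal positive charge. The other partner is the alkyne made of C6 and C7. N4 meets C6, and C9 meets C7. Now count the reacting atoms: N4, O8, C9, C7, C6. At the transition state these atoms form a ring of five.

What else has to give? C6-C7 drops to a double bond. C9-N3 drops to a single bond, and in the product N3 is a plain amino group on C9, with no formal charge left on either nitrogen.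

Now the open questions. Where on the path does the transition state lie? How high is it? Do the two new bonds change side by side, or one and then the other?

You need two conventions to read what comes. On the bonding, the bond orders are of Wiberg's kind, in the IAO basis and the charges are IAO charges. On the energies, barriers are counted from the complex of the two partners; unless something else is named they are given in electronic energy, in the gas phase, at B3LYP-D3(BJ)/def2-SVP.

Where is the top? According to the computed path, the transition state comes at 28% of the stretch of the path in which the bonds change. How high is it? The calculation gives a barrier of 12.1 kcal/mol in electronic energy above the complex of the two partners at B3LYP-D3(BJ)/def2-SVP in the gas phase. With the same geometries, a second method yields a barrier of 14.7 kcal/mol in electronic energy above the complex of the two partners at ωB97M-V/def2-TZVP//B3LYP-D3(BJ)/def2-SVP in the gas phase.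

Now walk on past the top and keep your eye on the two contacts that close the ring. Look at the distance from the nitrogen to its alkyne carbon, then at the carbon-carbon distance, and read the bond order beside each: at 52% of the stretch of the path in which the bonds change the electronic energy at B3LYP-D3(BJ)/def2-SVP in the gas phase is 2.8 kcal/mol above the complex of the two partners, with N4-C6 at 2.01 Å (bond order 0.62), C9-C7 at 2.15 Å (0.50).

What do you look at next? The same two contacts again, this time near the product end of the stretch, where you can hold the lengths against what you know of ordinary single bonds. There, at 97% of that stretch the energy is -56.0 kcal/mol, with N4-C6 at 1.47 Å (bond order 1.05), C9-C7 at 1.63 Å (0.93).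

One question is still open, the one about the order of events. The bond orders followed over the whole stretch settle it: along the path N4-C6 and C9-C7 change together.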